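Student: How high is the barrier when this little cage opens to the bicyclic alkene, and what does the transition state look like?

Let us begin with what the forecaster could see, and what not. It had the two drawn structures, `C[C@]12C[C@@H:9]3[C@H:8]([CH2:4]1)[C@@H:7]32` and `C[C@@]12CC=C[C@@H]1C2`, the list of bonds that change, and the method to be used. It had no energy, no length and no bond order from the calculation.

The drawings can be read by anyone. In the starting molecule C7, C8 and C9 make a three-membered ring. The methylene carbon C4 is attached to C8 and to the quaternary carbon that bears the methyl group, and that quaternary carbon is also attached to C7. On the way to the alkene, C4-C7 forms, C4-C8 breaks and C9-C7 breaks, while C8-C9 rises to a double bond. What remains is a five-membered ring with the double bond in it, joined to a three-membered ring made of C4, C7 and the quaternary carbon.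

From these drawings the forecaster reasoned that opening the cage would release a great deal of energy. It argued that a rearrangement running so strongly toward the product should reach its saddle point before the bonding has been redistributed to any great extent. The forecaster thought that the bond from C4 to C8 was already weakened in the cage, so that a limited stretch of it should be enough. The forecaster assumed that C4 and C7 face each other closely across the four-membered ring, and it expected the new bond between them to be still beyond bonding distance at the top. The forecaster concluded that the climb should be a manageable one and that the transition state would be early.

Now to the geometry of the saddle point, where the reacting atoms C4, C7, C8 and C9 form a ring of four atoms. For the new bond, the optimised structure has C4-C7 at 1.75 Å at the transition state. The forecast of 2.05 Å for C4-C7 came out 0.30 Å too long. The bond that C4 gives up starts with C4-C8 at 1.52 Å at the reactant end of the path, and at the top of the path one finds C4-C8 at 2.15 Å at the transition state. On this second distance, the forecast of 1.95 Å for C4-C8 came out 0.20 Å too short. The remaining bond of the three-membered ring is found with C9-C7 at 1.50 Å.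

Lengths tell only part of how the bonding stands, and bond orders tell the rest. A word on definitions: by bond order is meant the Wiberg bond order in the IAO basis, by charge the IAO charge, at B3LYP-D3(BJ)/def2-SVP. For the migrating carbon, C4-C7 has covered 60% of the way to its product bond order at the transition state, and C4-C8 has covered 65% of the way to its product bond order. For the ring bond, C9-C7 has covered 4% of the way to its product bond order. As for the course of the whole event, the path runs in two stages through a single transition state, with no minimum between them. On average the three forming and breaking bonds stand at 43% of their change in bond order at the transition state. Regarding where the saddle point lies along the path, the blind forecast that the transition state would be early does not hold: the saddle point is central.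

That leaves the energies, and a convention is needed for them: the level is ωB97M-V/def2-TZVP//B3LYP-D3(BJ)/def2-SVP in the gas phase and the energies are given in electronic energy, unless something else is named; a barrier is counted from the minimum at the reactant end of the path. Across the whole step the calculation finds a reaction energy in electronic energy between the minima at the two ends of the path at ωB97M-V/def2-TZVP//B3LYP-D3(BJ)/def2-SVP in the gas phase that comes to -28.0 kcal/mol. The climb to the saddle point comes out as a barrier of 82.1 kcal/mol in electronic energy above the minimum at the reactant end of the path at ωB97M-V/def2-TZVP//B3LYP-D3(BJ)/def2-SVP in the gas phase. The blind forecast of 28.0 kcal/mol for the barrier in electronic energy above the minimum at the reactant end of the path at ωB97M-V/def2-TZVP//B3LYP-D3(BJ)/def2-SVP in the gas phase came out 54.1 kcal/mol too low.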